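Notes to self on what "the barrier" means for this cycloaddition. Start from the drawings. The diene is `N#C[c:3]1[cH:2][cH:8]o[cH:9]1`: a five-membered ring with one oxygen, where C8 and C9 flank that oxygen and C3 carries the cyano group, so C9 sits next to the cyano-bearing carbon and C8 does not. The partner is `[CH2:7]=[CH:6]/C(N)=[O+]/[B-](F)(F)F`: C6 carries the amide carbon, whose oxygen is bound to the trifluoroborate unit, and C7 is a plain methylene end. C8-C6 forms and C9-C7 forms. C2-C3 rises to a double bond, and C6-C7 drops to a single bond. The product is `N#CC1=C[C@H]2O[C@@H]1C[C@H]2/C(N)=[O+]/[B-](F)(F)F`, an oxygen-bridged bicycle. The reacting atoms make a ring of six at the saddle point, endo, with the amide carbonyl group s-cis to the C6-C7 double bond, boron anti.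

The forecaster reasoned that boron on the amide oxygen pulls density out of the vinyl group and that this should bring the barrier down. The forecaster thought the cyano group would make the ring a poorer donor, which should push the barrier back up somewhat. For the reaction energy, the forecaster argued that the ring's special stabilisation and two pi bonds would be traded for two sigma bonds, so that the step should be only moderately downhill.

Convention for everything below: the level is ωB97M-V/def2-TZVP//B3LYP-D3(BJ)/def2-SVP in the gas phase and the energies are given in electronic energy, unless something else is named; a barrier is counted from the separated molecules. In that convention the saddle point stands at a barrier of 14.9 kcal/mol in electronic energy above the separated molecules at ωB97M-V/def2-TZVP//B3LYP-D3(BJ)/def2-SVP in the gas phase. The blind forecast of 16.0 kcal/mol for the barrier in electronic energy above the separated molecules at ωB97M-V/def2-TZVP//B3LYP-D3(BJ)/def2-SVP in the gas phase lies 1.1 kcal/mol over the calculated value and counts as a hit. On the thermodynamic side, the blind forecast of -17.0 kcal/mol for the reaction energy in electronic energy between the separate, relaxed molecules of the two sides at ωB97M-V/def2-TZVP//B3LYP-D3(BJ)/def2-SVP in the gas phase lies 3.7 kcal/mol under the calculated value.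

Now the kinds of energy. With vibrations at their ground level counted in, going from electronic energy to electronic energy with zero-point energy at B3LYP-D3(BJ)/def2-SVP in the gas phase raises the barrier, counted from the separated molecules, by 1.4 kcal/mol. Next, going from electronic energy to enthalpy at B3LYP-D3(BJ)/def2-SVP in the gas phase moves the barrier, counted from the separated molecules, by 0.7 kcal/mol, which counts as about the same. The free energy is a different matter: going from electronic energy to free energy (harmonic, 1 atm) at B3LYP-D3(BJ)/def2-SVP in the gas phase raises the barrier, counted from the separated molecules, by 15.3 kcal/mol. Treating the low modes separately leaves a barrier of 30.8 kcal/mol in free energy (low modes after Grimme, 1 atm) above the separated molecules at ωB97M-V/def2-TZVP//B3LYP-D3(BJ)/def2-SVP in the gas phase. The standard state of a free energy for dissolved species is a fixed concentration of one mole per litre for each species, in place of a fixed gas pressure. Referred to that state, the calculation has a barrier of 28.9 kcal/mol in free energy (low modes after Grimme, 1 M) above the separated molecules at ωB97M-V/def2-TZVP//B3LYP-D3(BJ)/def2-SVP in the gas phase.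

Then the level, same geometries throughout: with the saddle point and the minima on both sides kept as optimised at B3LYP-D3(BJ)/def2-SVP, the barrier in electronic energy above the separated molecules in the gas phase comes to 8.4 kcal/mol at B3LYP-D3(BJ)/def2-SVP, 12.1 kcal/mol at M06-2X/6-311+G(d,p), 10.4 kcal/mol at M06-2X/6-31G(d), 13.6 kcal/mol at ωB97X-D/6-311+G(d,p) and 14.9 kcal/mol at ωB97M-V/def2-TZVP. Last, the medium: going from the gas phase to the SMD (solvation model based on density) continuum model of acetonitrile at B3LYP-D3(BJ)/def2-SVP, in electronic energy, moves the barrier, counted from the separated molecules, by 0.4 kcal/mol, which counts as about the same, and going from the gas phase to the SMD (solvation model based on density) continuum model of toluene at B3LYP-D3(BJ)/def2-SVP, in electronic energy, moves the barrier, counted from the separated molecules, by 0.6 kcal/mol, which counts as about the same.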